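How much must two separate molecules give up before a ring can close between them, and how far have the new bonds come at the point where the energy peaks?

Start with the drawn structures. Partner A is `COC(=O)[C:4](C#N)=[N+:6]=[N-:9]`, which bears C4, N6 and N9, and partner B is `[CH:7]#[C:3]CC`, which bears C3 and C7. In partner A, C4 carries an ester group and a cyano group and is joined to N6, which bears a formal positive charge; N9 is terminal and bears the formal negative charge. In partner B, C3 carries an ethyl group and C7 carries a hydrogen. The product is a ring of five atoms. To reach it, C4-C3 forms and N9-C7 forms. The triple bond C3-C7 drops to a double bond, and C4-N6 drops to a single bond. C4 ends with four different neighbours and is a stereocentre in the product.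

What has to be known next is the geometry at the saddle point, where the reacting atoms form a ring of five atoms. How wide are the two gaps there? The optimised structure has 2.33 Å for C4-C3 and 2.09 Å for N9-C7 at the transition state. What do these gaps become once the ring is closed? The end of the path shows C4-C3 measuring 1.51 Å at the product end of the path and N9-C7 measuring 1.42 Å.

Distances alone leave open how much bonding there is. A definition is needed: by bond order is meant the Wiberg bond order in the IAO basis, by charge the IAO charge, at B3LYP-D3(BJ)/def2-SVP. With that settled, the bond order of C4-C3 at the transition state, 0.26, is smaller than that of N9-C7, 0.37. Averaged over both, the two forming bonds have made 30% of their change in bond order on average at the transition state. Where does that place the saddle point between the two ends? According to the calculation, this is an early transition state. Do the bond changes fall apart into separate phases? Here along the path the bonds change in one stage.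

Does charge pass from one molecule to the other on the way? The computed answer is that partner B has given up 0.05 e of charge at the transition state.

Now the energies, and a convention has to come with them: barriers are counted from the complex of the two partners; unless something else is named they are given in electronic energy, in the gas phase, at ωB97M-V/def2-TZVP//B3LYP-D3(BJ)/def2-SVP. What does it cost to bend each molecule into shape? In the breakdown, the 24.6 kcal/mol of electronic energy to distort partner A, the 10.5 kcal/mol of electronic energy to distort partner B and the electronic interaction energy of -19.9 kcal/mol between them add up to the barrier of 15.2 kcal/mol in electronic energy above the separated molecules at B3LYP-D3(BJ)/def2-SVP in the gas phase. Which molecule pays the greater price? On this point, the electronic distortion energy of partner B at B3LYP-D3(BJ)/def2-SVP in the gas phase, 10.5 kcal/mol, is smaller than that of partner A, 24.6 kcal/mol.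

How high is the climb from the complex? The calculation finds a barrier in electronic energy above the complex of the two partners at ωB97M-V/def2-TZVP//B3LYP-D3(BJ)/def2-SVP in the gas phase that comes to 26.4 kcal/mol. And where does the step end? The closing of the ring comes with a reaction energy of -37.4 kcal/mol in electronic energy between the minima at the two ends of the path at ωB97M-V/def2-TZVP//B3LYP-D3(BJ)/def2-SVP in the gas phase.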